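I read the drawing: `O(C(=O)[C@@H]1[C@]2([C@H](C(C)C)CC1)CC([C:4]([C@@H](OC(=O)C)C2)=[CH2:8])=O)CC.F[C:5](F)F>>O(C([C@H]1CC[C@H]([C@]12CC(=O)[C:4]([CH2:8][C:5](F)(F)F)[C@@H](OC(=O)C)C2)C(C)C)=O)CC`. C8 is a methylene end, double-bonded to C4. C4 carries the ketone carbon on one side and the ring carbon with the acetoxy group on the other. C5 is the radical carbon with its three fluorines. I count one new bond, C8-C5. C8-C4 drops to a single bond. In the product the unpaired electron sits on C4.

The change drawn is an addition of a carbon radical at the unsubstituted end of an alkene that bears a carbonyl group.

What should I expect from these structures? The forecaster reasoned that the neighbouring ketone would stabilise the radical on C4. It reasoned that the new single bond should be much stronger than the lost pi bond. It expected a strongly exothermic step and an early transition state. The forecaster pictured C5 still distant from C8 at that transition state. The forecaster thought the trifluoromethyl radical electrophilic and the alkene somewhat electron-poor. That mismatch should raise the barrier a little. A weak attraction between the partners should add to it too. The forecaster judged that the stabilised radical and the large driving force would outweigh this.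

I commit to that and turn to the geometry. In the calculation, the saddle point has a C8-C5 separation of 2.53 Å at the saddle point, with C8-C4 of length 1.34 Å at the saddle. The forecast of 2.40 Å for C8-C5 is 0.13 Å shorter than the calculated value. Against that I set C8-C4 measuring 1.33 Å at the path's reactant end. Then I read C8-C5 measuring 1.52 Å at the product end of the path, with C8-C4 of length 1.49 Å in the path's last minimum.

Now the energy, and I fix the setting: numbers mean gas-phase electronic energy, counted from the partners' complex. The source of both energies and geometries is OrbMol v2, a neural network potential. How high is the step? The calculation puts it at a 1.7 kcal/mol barrier. The blind guess of 3.5 kcal/mol for the barrier lies 1.8 kcal/mol over the calculated value. Where does the step finish? I write down a reaction energy that comes to -44.2 kcal/mol from one end of the path to the other. The start is one located arrangement of the partners, in one conformer, which need not be the lowest. The potential mimics ωB97M-V/def2-TZVPD.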